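The reaction `CO[C:2](=O)[C@:1]1(C)[CH:8]=[CH:5][C:7](C)=[CH:3]1>>CO[C:2](=O)[C@@H:3]1[C:1](C)=[CH:8][CH:5]=[C:7]1C` has one bond to make, C2-C3, and one to break, C2-C1. C2 is the carbonyl carbon of the ester group, and in the reactant it stands on C1, a carbon of the five-membered ring that also carries a methyl group. C3 is a ring neighbour of C1 and bears a hydrogen; in the product it bears both that hydrogen and the ester group, and C1 keeps its methyl group. The ring bonds change in the same step: C3-C7 drops to a single bond, C5-C8 drops to a single bond, C1-C8 rises to a double bond and C7-C5 rises to a double bond. The methyl group on C7 stays in place. The step drawn here, read from left to right, is a [1,5]-sigmatropic shift of an acyl group around a cyclopentadiene ring.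

The saddle point and the minima on both sides were optimised at B3LYP-D3(BJ)/def2-SVP, and every further level in this paragraph is a single point on those structures. Two questions are open. How high is the barrier of this step, and how far does that number differ from one level to the next? What reaction energy belongs to each level? Unless something else is named, barriers are counted from the reactant at its lowest located minimum and given in electronic energy, in the gas phase, at B3LYP-D3(BJ)/def2-SVP. For the passage of C2 from C1 to C3, the calculation finds a barrier of 28.3 kcal/mol at B3LYP-D3(BJ)/def2-SVP in the gas phase, in electronic energy, above the reactant at its lowest located minimum. Between the two ends of the step stands a -4.0 kcal/mol reaction energy at B3LYP-D3(BJ)/def2-SVP in the gas phase, in electronic energy, between the reactant and the product, each at its lowest located minimum.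

The next level differs from this one in its basis set alone. Its single point on the optimised saddle point and minima yields a barrier of 29.8 kcal/mol at B3LYP-D3(BJ)/def2-TZVP//B3LYP-D3(BJ)/def2-SVP in the gas phase, in electronic energy, above the reactant at its lowest located minimum. As a shift, with B3LYP-D3(BJ)/def2-SVP as the reference, B3LYP-D3(BJ)/def2-TZVP//B3LYP-D3(BJ)/def2-SVP gives a barrier, counted from the reactant at its lowest located minimum, that is 1.5 kcal/mol higher, in electronic energy in the gas phase. The two ends of the step are then separated by a -3.4 kcal/mol reaction energy at B3LYP-D3(BJ)/def2-TZVP//B3LYP-D3(BJ)/def2-SVP in the gas phase, in electronic energy, between the reactant and the product, each at its lowest located minimum.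

The third level differs from the second in its density functional alone, with the basis set kept. On the structures from the same optimisation, it returns a barrier of 30.5 kcal/mol at ωB97X-D/def2-TZVP//B3LYP-D3(BJ)/def2-SVP in the gas phase, in electronic energy, above the reactant at its lowest located minimum. Set against the starting level, with B3LYP-D3(BJ)/def2-SVP as the reference, ωB97X-D/def2-TZVP//B3LYP-D3(BJ)/def2-SVP gives a barrier, counted from the reactant at its lowest located minimum, that is 2.2 kcal/mol higher, in electronic energy in the gas phase. For the ends of the step, this single point provides a -3.4 kcal/mol reaction energy at ωB97X-D/def2-TZVP//B3LYP-D3(BJ)/def2-SVP in the gas phase, in electronic energy, between the reactant and the product, each at its lowest located minimum.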